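Start with what you can read straight off the drawing: `COC(=O)[c:8]1o[cH:6][cH:4][cH:5]1.c1coc(C[CH:1]=[O:3])c1>>COC(=O)[C@@:8]12O[C@@H:6]([CH:4]=[CH:5]1)[C@@H:1](Cc1ccco1)[O:3]2`. Look at the left-hand partner. Its furan ring carries a methyl ester group on C8, while C6, at the other side of the ring oxygen, carries only a hydrogen. C5 stands next to C8, and C4 stands next to C6. Now the right-hand partner. C1 is the aldehyde carbon, double-bonded to O3, and it carries a hydrogen and a methylene link to a second furan ring.

What has to change? C6-C1 forms and C8-O3 forms, both in the same step. C1-O3 drops to a single bond. C4-C5 rises to a double bond, C6-C4 drops to a single bond, and C5-C8 drops to a single bond. The step drawn here, read from left to right, is a hetero-Diels-Alder reaction of a diene with a heterodienophile. At the transition state, C8, C5, C4, C6, C1 and O3 form a ring of six atoms, and its shape is endo.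

So what do you want to know? How high is the barrier of this step? Does that saddle point carry one number, or several? And where does the step end?

Let's begin by fixing our convention: unless the sentence names something else, read every energy as electronic energy at ωB97M-V/def2-TZVP on geometries from B3LYP-D3(BJ)/def2-SVP in the gas phase and every barrier as measured from the separated molecules. On that footing, the calculation arrives at a barrier of 24.4 kcal/mol at ωB97M-V/def2-TZVP//B3LYP-D3(BJ)/def2-SVP in the gas phase, in electronic energy, above the separated molecules.

Now keep those structures and change the method. What happens to the number? The barrier in electronic energy above the separated molecules in the gas phase, always with the saddle point and the minima on both sides as optimised at B3LYP-D3(BJ)/def2-SVP, comes to 24.0 kcal/mol at B3LYP-D3(BJ)/def2-SVP, 23.0 kcal/mol at M06-2X/6-31G(d), 26.5 kcal/mol at M06-2X/def2-TZVP, 24.8 kcal/mol at ωB97X-D/def2-SVP and 24.4 kcal/mol at ωB97M-V/def2-TZVP. You now have several correct values for one saddle point. Let's compare them in pairs. Set against B3LYP-D3(BJ)/def2-SVP, M06-2X/def2-TZVP//B3LYP-D3(BJ)/def2-SVP raises the barrier, counted from the separated molecules, by 2.5 kcal/mol; both barriers are in electronic energy in the gas phase. Now take a second pair. Set against B3LYP-D3(BJ)/def2-SVP, ωB97X-D/def2-SVP//B3LYP-D3(BJ)/def2-SVP moves the barrier, counted from the separated molecules, by 0.8 kcal/mol: the two values count as about the same; both barriers are in electronic energy in the gas phase.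

Finally, where does the step lead? The step ends with a 10.2 kcal/mol reaction energy at ωB97M-V/def2-TZVP//B3LYP-D3(BJ)/def2-SVP in the gas phase, in electronic energy, between the minima at the two ends of the path. The path also carries an 18.7 kcal/mol reaction energy at B3LYP-D3(BJ)/def2-SVP in the gas phase, in electronic energy, between the minima at the two ends of the path.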